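Note to self: start from the drawing. The dipole is `[CH2:3]=[NH+:2][CH2-:1]`. Its three heavy atoms run C3, N2, C1. C3 and C1 are both methylene ends with two hydrogens each, and N2 between them keeps one hydrogen and the formal plus charge. The formal minus charge is on C1, and C3 is double-bonded to N2. The alkene is `C[CH:8]=[CH2:5]`. Its two reacting carbons are C5 and C8. C5 is a plain methylene end. C8 has one hydrogen and carries the methyl group, the one carbon substituent on either molecule.

Now both sides of the arrow: `[CH2:3]=[NH+:2][CH2-:1].C[CH:8]=[CH2:5]>>C[C@@H:8]1[CH2:1][NH:2][CH2:3][CH2:5]1`. C3-C5 forms and C1-C8 forms. C3 ends up joined to the unsubstituted alkene carbon, and C1 ends up joined to the carbon with the methyl group. C5-C8 drops to a single bond and C3-N2 drops to a single bond. The new ring holds five atoms, C1, N2, C3, C5 and C8, with the methyl group on C8. N2 comes out as a neutral amine nitrogen with its hydrogen still on it.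

Where is the fork? The same two bonds form on both paths. What tells the paths apart is the name. Path 1 is the endo path, leading to `C[C@H:8]1[CH2:5][CH2:3][NH:2][CH2:1]1`, and path 2 is the exo path, leading to `C[C@@H:8]1[CH2:5][CH2:3][NH:2][CH2:1]1`. The reference group for those names is the methyl group. The two products as drawn are mirror images, but the configuration shown at C8 is arbitrary, since each path gives both enantiomers. On both paths the reacting atoms form a ring of five atoms at the transition state.

What would one expect before any numbers? The forecaster reasoned that the methyl group would have almost no electronic role. The forecaster thought that contact between the groups would then decide between the two paths. It reasoned that path 1 would bring mild repulsion between the methyl group and N2 with its hydrogen. It reasoned that path 2 would relieve that contact. The forecaster expected that path 2 would have the lower barrier.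

Unless something else is named, barriers are counted from the separated molecules and given in electronic energy, in the gas phase, at ωB97M-V/def2-TZVP//B3LYP-D3(BJ)/def2-SVP. On the two barriers, the blind forecast that path 2 would have the lower barrier does not hold: the barrier in electronic energy above the separated molecules at ωB97M-V/def2-TZVP//B3LYP-D3(BJ)/def2-SVP in the gas phase on path 2, 1.5 kcal/mol, and that on path 1, 1.7 kcal/mol, are about the same.

Next, each transition state on its own terms. The charges are IAO charges and the bond orders are of Wiberg's kind, in the IAO basis, at B3LYP-D3(BJ)/def2-SVP. Take the two new bonds in the exo structure: C3-C5 at the transition state of path 2, 2.47 Å, and C1-C8, 2.50 Å, are about the same. For progress along each path, C3-C5 and C1-C8 are about equally far along at the transition state of path 2. The endo structure gets its own entry: C3-C5 and C1-C8 are about equally far along at the transition state of path 1. On position along the reaction coordinate, the transition state is early in both paths.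

Back to the energies, with the two barriers side by side. The barrier in electronic energy above the separated molecules at ωB97M-V/def2-TZVP//B3LYP-D3(BJ)/def2-SVP in the gas phase of path 1 and that of path 2 lie 0.2 kcal/mol apart, which counts as about the same. Path 2 and path 1 lie too close to name a winner.

What about the two structures themselves, taken as a pair? The two paths are about the same in the C3-C5 distance, the C1-C8 distance, the charge on C3, the charge on C1, the charge on C5 and the charge on C8, all at the transition state.

And the other end of the arrow? The reaction energy in electronic energy between the separate, relaxed molecules of the two sides at ωB97M-V/def2-TZVP//B3LYP-D3(BJ)/def2-SVP in the gas phase on path 2, -72.0 kcal/mol, and that on path 1, -72.0 kcal/mol, are about the same.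

Last line for later reference: the barrier in electronic energy above the separated molecules at B3LYP-D3(BJ)/def2-SVP in the gas phase on path 2, -0.7 kcal/mol, and that on path 1, -0.5 kcal/mol, are about the same.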